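`C=[CH:1][N:3]([NH-:5])[CH:6]=[NH2+]`

Notes to self on the vinyl shift. Bonds to track: C6-C1 forms and C1-N3 breaks, so the vinyl carbon C1 leaves N3 and ends up on the neighbouring carbon C6. The whole step is `C=[CH:1][N:3]([NH-:5])[CH:6]=[NH2+]>>[H]/[N:5]=[N:3]/[CH:6](N)[CH:1]=C`.

Reading the reactant `C=[CH:1][N:3]([NH-:5])[CH:6]=[NH2+]`: N3 carries three things, namely the vinyl group through C1, the anionic nitrogen N5, and the carbon C6 that is double-bonded to the cationic terminal nitrogen. In the product `[H]/[N:5]=[N:3]/[CH:6](N)[CH:1]=C` the formal charges are gone. N3 now holds only N5 and C6, N3-N5 rises to a double bond, the double bond from C6 to the terminal nitrogen drops to a single bond, and C6 carries the amino group, the vinyl group and N3.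

At the saddle point the reacting atoms C1, N3 and C6 form a ring of three atoms: the migrating carbon bridges the atom it leaves and the atom it goes to.

The saddle point and the minima on both sides were optimised at one level only; every other level is a single point on those geometries. Convention for everything below: the level is B3LYP-D3(BJ)/def2-SVP in the gas phase and the energies are given in electronic energy, unless something else is named; a barrier is counted from the minimum at the reactant end of the path.

Questions I want answered. How high is the climb for this shift at the geometry's own level? What do the other two levels make of the same climb? How does the reaction energy come out at each of the three?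

Barriers, taken in turn: keeping the structures of the saddle point and of the minima on both sides as B3LYP-D3(BJ)/def2-SVP gave them, the barrier in electronic energy above the minimum at the reactant end of the path in the gas phase is 34.7 kcal/mol at B3LYP-D3(BJ)/def2-SVP, 34.2 kcal/mol at B3LYP/def2-SVP and 34.7 kcal/mol at ωB97M-V/def2-TZVP.

Reaction energies next, in the same order of levels. The geometry's own level yields a reaction energy of -10.1 kcal/mol in electronic energy between the minima at the two ends of the path at B3LYP-D3(BJ)/def2-SVP in the gas phase. The second level comes out with a reaction energy of -10.2 kcal/mol in electronic energy between the minima at the two ends of the path at B3LYP/def2-SVP//B3LYP-D3(BJ)/def2-SVP in the gas phase. The third level returns a reaction energy of -15.5 kcal/mol in electronic energy between the minima at the two ends of the path at ωB97M-V/def2-TZVP//B3LYP-D3(BJ)/def2-SVP in the gas phase.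

Now the shifts of the barrier against the geometry's own level. For the second level, in electronic energy in the gas phase, the change from B3LYP-D3(BJ)/def2-SVP to B3LYP/def2-SVP//B3LYP-D3(BJ)/def2-SVP moves the barrier, counted from the minimum at the reactant end of the path, by 0.5 kcal/mol, which counts as about the same. For the third level, in electronic energy in the gas phase, the change from B3LYP-D3(BJ)/def2-SVP to ωB97M-V/def2-TZVP//B3LYP-D3(BJ)/def2-SVP moves the barrier, counted from the minimum at the reactant end of the path, by 0.0 kcal/mol, which counts as about the same.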